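Notes to self, this step as drawn: `COC[C:4]#[CH:9].C[S:7][OH:5]>>COC/[CH:4]=[CH:9]/[S@@:7](C)=[O:5]`. Partner A is `[CH:9]#[C:4]COC`, which bears C4 and C9, and partner B is `C[S:7][OH:5]`, which bears O5, H5 and S7. On the alkyne, C4 carries the side chain, a methylene leading on to a methoxy group, and C9 is the terminal carbon with its one hydrogen. On the other side, S7 carries a methyl group and O5, and H5 sits on O5. The step drawn here, read from left to right, is a syn addition of a sulfenic acid to an alkyne over five centres, giving the vinyl sulfoxide.

Bookkeeping from the drawing: two bonds form and one breaks. C4-H5 and C9-S7 are the new ones, and O5-H5 is the one lost. The triple bond C4-C9 is drawn double in the product, and O5 stays on sulfur throughout, with O5-S7 going from single to double in the drawing. H5 has to travel from oxygen to the carbon holding the side chain while sulfur attaches to the terminal carbon. Open questions: how stretched are these three bonds at the saddle point, which of the new bonds has come further, and do the two bonds at H5 change in concert?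

By bond order is meant the Wiberg bond order in the IAO basis, by charge the IAO charge, at B3LYP-D3(BJ)/def2-SVP. The saddle point has a single imaginary frequency of 583i cm-1 and lengths of 1.50 Å for C4-H5 and 2.32 Å for C9-S7 and 1.13 Å for O5-H5 at the transition state. For scale, the ends of the path supply O5-H5 measuring 0.97 Å at the reactant end of the path, C4-H5 measuring 1.10 Å at the product end of the path and C9-S7 measuring 1.81 Å.

Now the progress of each bond. C4-H5 has covered 33% of the way to its product bond order at the transition state, and O5-H5 has covered 34% of the way to its product bond order. At the transition state, O5-H5 and C4-H5 are about equally far along, and along the path O5-H5 and C4-H5 change together. Turning to sulfur, C9-S7 has covered 49% of the way to its product bond order at the transition state. At the transition state, C4-H5 is less advanced than C9-S7. The three forming and breaking bonds have made 39% of their change in bond order on average at the transition state. On where it lies, the transition state is early, and the path runs in one stage.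

Which partner gives electrons? Partner B has given up 0.20 e of charge at the transition state, and partner A has taken up 0.20 e of charge at the transition state. At the atoms, the pair to compare is S7 with a charge of 0.32 e at the reactant end of the path against S7 with a charge of 0.64 e at the transition state. On the frontier orbitals, the gap from the HOMO of partner A to the LUMO of partner B at B3LYP-D3(BJ)/def2-SVP, 7.3 eV, is larger than the gap from the HOMO of partner B to the LUMO of partner A at B3LYP-D3(BJ)/def2-SVP, 6.7 eV.

How high is the climb, and where does the step end? Unless the sentence names something else, read every energy as electronic energy at B3LYP-D3(BJ)/def2-TZVP on geometries from B3LYP-D3(BJ)/def2-SVP in the gas phase and every barrier as measured from the complex of the two partners. The calculation gives a barrier of 15.3 kcal/mol above the complex of the two partners, in electronic energy at B3LYP-D3(BJ)/def2-TZVP//B3LYP-D3(BJ)/def2-SVP in the gas phase. The end of the step comes with a reaction energy that comes to -27.3 kcal/mol between the minima at the two ends of the path, in electronic energy at B3LYP-D3(BJ)/def2-TZVP//B3LYP-D3(BJ)/def2-SVP in the gas phase.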